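Take the furan `CO[c:8]1[cH:5][cH:1]o[cH:7]1`. Its methoxy group stands on C8, and C8 is bonded to C7, one of the two furan carbons that react; the other is C1, and C1 and C7 flank the ring oxygen. The partner is an aldehyde, drawn with an oxazol-2-yl group as `[O:2]=[CH:6]c1ncco1` or with a difluoromethyl group as `[O:2]=[CH:6]C(F)F`. The varied group sits directly on the carbonyl carbon C6, an atom that gains a bond.

The step as drawn for the oxazol-2-yl member is `CO[c:8]1[cH:5][cH:1]o[cH:7]1.c1coc([CH:6]=[O:2])n1>>CO[C:8]1=[CH:5][C@@H:1]2O[C@H:7]1[O:2][C@H:6]2c1ncco1`. Two bonds form, C1-C6 and C7-O2, and the product is a bicycle in which C7 carries two oxygens and a double bond joins C5 and C8.

What should the group on C6 do to this step? The forecaster reasoned that the carbonyl's empty orbital and the electrophilicity of C6 would govern the reaction. The difluoromethyl group was thought to pull density from the carbonyl and make C6 more electrophilic. The oxazol-2-yl group should do the same by a weaker pull. The forecaster expected that ring's conjugation with the carbonyl to be partly lost as C6 turns tetrahedral. The forecaster concluded that the difluoromethyl aldehyde would have the lower barrier by a moderate margin.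

The setting, unless another is named: electronic energy, ωB97M-V/def2-TZVP//B3LYP-D3(BJ)/def2-SVP, the gas phase, with a barrier measured from the separated molecules. The members are compared by their exo transition states, and the endo ones are left out. On the order of the two members, the blind forecast that the difluoromethyl member would have the lower barrier holds: the barrier in electronic energy above the separated molecules at ωB97M-V/def2-TZVP//B3LYP-D3(BJ)/def2-SVP in the gas phase for the oxazol-2-yl member, 21.6 kcal/mol, is higher than that for the difluoromethyl member, 17.3 kcal/mol. The size of the gap comes next: the blind forecast of 3.0 kcal/mol for the gap by which the difluoromethyl member would lie below the other, both barriers taken in electronic energy above the separated molecules at ωB97M-V/def2-TZVP//B3LYP-D3(BJ)/def2-SVP in the gas phase, came out 1.3 kcal/mol too small, which counts as a hit. With the group on C6 exchanged, the barrier in electronic energy above the separated molecules at ωB97M-V/def2-TZVP//B3LYP-D3(BJ)/def2-SVP in the gas phase of the oxazol-2-yl member lies 4.3 kcal/mol above that of the difluoromethyl member.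

How do the two transition states compare, bond by bond? The group stands on C6. The new bond at that atom is C1-C6. The calculation has a C1-C6 distance of 1.89 Å at the transition state of the oxazol-2-yl member and a C1-C6 distance of 1.86 Å at the transition state of the difluoromethyl member.

The other new bond joins the carbonyl oxygen O2 to C7. C7-O2 at the transition state of the oxazol-2-yl member, 1.96 Å, is shorter than that bond at the transition state of the difluoromethyl member, 2.07 Å.

How much of the change in bonding has been made at that point? Bond orders are Wiberg bond orders in the IAO basis, at B3LYP-D3(BJ)/def2-SVP. For the forming bonds, the mean share of their change in bond order that the two forming bonds have made at the transition state of the difluoromethyl member, 50%, and that at the transition state of the oxazol-2-yl member, 54%, are about the same.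

How evenly do the two share it? The synchronicity at the transition state of the oxazol-2-yl member, 0.84, is larger than that at the transition state of the difluoromethyl member, 0.74, and at the transition state of the difluoromethyl member, C7-O2 is less advanced than C1-C6. Along the path, the transition state is central in both members.

Where does the step end once both bonds have formed? The reaction energy in electronic energy between the separate, relaxed molecules of the two sides at ωB97M-V/def2-TZVP//B3LYP-D3(BJ)/def2-SVP in the gas phase for the oxazol-2-yl member, -4.6 kcal/mol, is higher than that for the difluoromethyl member, -11.2 kcal/mol.

Which way does the C7-O2 distance at the transition state go with the barrier in this pair?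

In this pair the lower barrier in electronic energy above the separated molecules at ωB97M-V/def2-TZVP//B3LYP-D3(BJ)/def2-SVP in the gas phase goes with the longer C7-O2 distance at the transition state.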